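`CN(C)C(=O)[C@@H:1]([CH3:2])[S@@:7](C)=[O:8]>>CN(C)C(=O)[CH:1]=[CH2:2].C[S:7][OH:8]`

`CCC[C@H:1]([CH3:2])[S@:7](C)=[O:8]>>CCC[CH:1]=[CH2:2].C[S:7][OH:8]`

Taken from left to right as drawn, each of the two reactions is a sulfoxide syn elimination.

Both the 1-(dimethylcarbamoyl)ethyl member and the 2-pentyl member have a single sulfoxide on the left-hand side: S7 carries a methyl group and the oxygen O8 and is bonded to C1, and C1 is bonded to the methyl carbon C2, which holds H2. On the right-hand side of each reaction stand two molecules: an alkene built on C1 and C2, and a small molecule in which S7 carries its methyl group and O8, and O8 carries the former H2. The bond changes between the two sides are the same for both members: H2-O8 forms, H2-C2 breaks, C1-S7 breaks, S7-O8 drops to a single bond, and C2-C1 rises to a double bond. The group on S7 is what differs, and within it the change lies on C1, an atom whose bonds change. There the 1-(dimethylcarbamoyl)ethyl member has a dimethylamide group, joined through its carbonyl carbon, and the 2-pentyl member has a propyl chain. The sulfur-containing molecule on the right-hand side is identical for the two members, so the alkene alone holds the changed group, which stands on C1, an atom of the double bond.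

A difference of 1.0 kcal/mol or less is too close to call; above that, the lower reaction energy is the more negative or less positive one; the four numbers rest on the structures optimised at B3LYP-D3(BJ)/def2-SVP; for both members the reaction energy is taken between the separate, relaxed molecules of the two sides, right-hand side less left-hand side; the reaction energies compared are electronic ones, for the gas phase. For the reaction energy at B3LYP-D3(BJ)/def2-SVP the calculation returns 17.1 kcal/mol for the 1-(dimethylcarbamoyl)ethyl member and 13.7 kcal/mol for the 2-pentyl member: the 2-pentyl member is lower in reaction energy by 3.4 kcal/mol. The 1-(dimethylcarbamoyl)ethyl member has a reaction energy of 22.0 kcal/mol at ωB97M-V/def2-TZVP, the 2-pentyl member one of 19.8 kcal/mol; the two differ by 2.2 kcal/mol, with the 2-pentyl member the lower. The difference, the 2-pentyl member's reaction energy less the 1-(dimethylcarbamoyl)ethyl member's, is what a formal exchange would cost or give: the 2-pentyl member's reaction forwards together with the 1-(dimethylcarbamoyl)ethyl member's backwards. The 1-(dimethylcarbamoyl)ethyl member's reaction energy shifts by +4.9 kcal/mol between B3LYP-D3(BJ)/def2-SVP and ωB97M-V/def2-TZVP; the 2-pentyl member's shifts by +6.1 kcal/mol: the difference goes from -3.4 kcal/mol to -2.2 kcal/mol, a change of 1.2 kcal/mol. In this class, where 79 pairs of 74 reactions are counted, by size, reaction energies shift by 6.1 kcal/mol in the median and differences change by 1.0 kcal/mol; eight in ten differences change by no more than 1.6 kcal/mol; a lower member is named at B3LYP-D3(BJ)/def2-SVP in 46 pairs; at ωB97M-V/def2-TZVP that member stays lower in 36, gives way in none, and the call is too close in 10; the pairs counted for the class include this pair. Given a further pair from this class, the difference at ωB97M-V/def2-TZVP can be put equal to the one at B3LYP-D3(BJ)/def2-SVP, a rule that is off by 1.6 kcal/mol or less eight times out of ten; the ranking is kept in 36 of 46 ranked pairs; single reaction energies are shifted at least twice as much, 6.1 kcal/mol against 1.0 kcal/mol in the median; the 1.6 kcal/mol reflects how the differences scatter, not how accurate either level is. For this pair the rule is off by 1.2 kcal/mol, a miss within the 1.6 kcal/mol that covers eight pairs in ten; the 2-pentyl member stays the lower member, at B3LYP-D3(BJ)/def2-SVP and at ωB97M-V/def2-TZVP.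

How often such an estimate holds was counted on some computed cases of the class; for further cases it may hold less often.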